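`COC[C@@H:8](C(=O)OC)[CH2:4][O:2][CH:5]=[O:9]`

C8 bears the hydrogen H8, an ester group and a methoxymethyl arm. Its neighbour C4 is a methylene carbon that holds O2, and O2 belongs to a formate group whose carbonyl oxygen is O9. The reaction as drawn is `COC[C@@H:8](C(=O)OC)[CH2:4][O:2][CH:5]=[O:9]>>COC[C:8](C(=O)OC)=[CH2:4].[O:2]=[CH:5][OH:9]`.

As drawn, from left to right, this step is an ester pyrolysis (syn elimination of an acid from a carboxylic or carbonic ester).

What has to change? H8-O9 forms, H8-C8 breaks and C4-O2 breaks. C8-C4 rises to a double bond, O2-C5 rises to a double bond, and C5-O9 drops to a single bond. The ester group stays on C8, now beside the new double bond. At the transition state the reacting atoms H8, C8, C4, O2, C5 and O9 form a ring of six atoms.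

How hard should that be? The forecaster pictured O9 reaching across to H8 in one concerted motion. The forecaster reasoned that three bonds would rearrange at once with little charge stabilisation. It expected the ester group on C8 to help moderately. It reasoned that this group would acidify H8 and stabilise partial negative character on C8. It expected little electronic effect from the methoxymethyl arm.

And how should the two sides compare in energy? The forecaster reasoned that trading a carbon-oxygen single bond and a carbon-hydrogen bond for a carbon-carbon pi bond and an oxygen-hydrogen bond would be electronically uphill. It expected conjugation of the new double bond with the ester group on C8 to offset part of this cost.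

How high is the saddle point? For the answer, energies are given in electronic energy at ωB97M-V/def2-TZVP//B3LYP-D3(BJ)/def2-SVP in the gas phase and a barrier is counted from the reactant at its lowest located minimum, unless something else is named. The saddle point comes with a 45.6 kcal/mol barrier above the reactant at its lowest located minimum, in electronic energy at ωB97M-V/def2-TZVP//B3LYP-D3(BJ)/def2-SVP in the gas phase. The blind forecast of 45.0 kcal/mol for the barrier in electronic energy above the reactant at its lowest located minimum at ωB97M-V/def2-TZVP//B3LYP-D3(BJ)/def2-SVP in the gas phase came out 0.6 kcal/mol too low, which counts as a hit.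

What do other levels give on the same structures? With the saddle point and the minima on both sides kept as optimised at B3LYP-D3(BJ)/def2-SVP, the barrier in electronic energy above the reactant at its lowest located minimum in the gas phase comes to 41.7 kcal/mol at B3LYP-D3(BJ)/def2-SVP, 47.0 kcal/mol at M06-2X/def2-TZVP, 41.9 kcal/mol at PBE0-D3(BJ)/def2-SVP, 45.1 kcal/mol at ωB97X-D/6-311+G(d,p) and 45.6 kcal/mol at ωB97M-V/def2-TZVP.

How far does each stand from the level that supplied the geometries? From B3LYP-D3(BJ)/def2-SVP to M06-2X/def2-TZVP//B3LYP-D3(BJ)/def2-SVP the barrier, counted from the reactant at its lowest located minimum, rises by 5.3 kcal/mol; both barriers are in electronic energy in the gas phase. In the second case, from B3LYP-D3(BJ)/def2-SVP to ωB97X-D/6-311+G(d,p)//B3LYP-D3(BJ)/def2-SVP the barrier, counted from the reactant at its lowest located minimum, rises by 3.4 kcal/mol; both barriers are in electronic energy in the gas phase. And in the third case, from B3LYP-D3(BJ)/def2-SVP to PBE0-D3(BJ)/def2-SVP//B3LYP-D3(BJ)/def2-SVP the barrier, counted from the reactant at its lowest located minimum, moves by 0.2 kcal/mol: the two values count as about the same; both barriers are in electronic energy in the gas phase.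

Where does the step lead? The step carries a 10.4 kcal/mol reaction energy between the minima at the two ends of the path, in electronic energy at ωB97M-V/def2-TZVP//B3LYP-D3(BJ)/def2-SVP in the gas phase. The same path shows a 9.7 kcal/mol reaction energy between the minima at the two ends of the path, in electronic energy at B3LYP-D3(BJ)/def2-SVP in the gas phase. The two sides show a 15.7 kcal/mol reaction energy between the separate, relaxed molecules of the two sides, in electronic energy at ωB97M-V/def2-TZVP//B3LYP-D3(BJ)/def2-SVP in the gas phase. The blind forecast of 14.0 kcal/mol for the reaction energy in electronic energy between the separate, relaxed molecules of the two sides at ωB97M-V/def2-TZVP//B3LYP-D3(BJ)/def2-SVP in the gas phase came out 1.7 kcal/mol too low, which counts as a hit.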